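The bonds to be made and broken come straight from the drawing: `O=[C:1]([CH:5]=[N+:2]=[N-:8])[CH2:9]F>>[N:8]#[N:2].O=[C:1]=[CH:5][CH2:9]F`. As drawn, from left to right, this step is a Wolff rearrangement. C9-C5 forms, while C9-C1 and C5-N2 break. The left side is one molecule, a diazo ketone. C1 is its carbonyl carbon, bonded to C5 and C9. C5 is the diazo carbon and bears one hydrogen; from it the chain runs on to N2, with the formal plus charge, and then to N8, with the formal minus charge. C9 is a methylene carbon bearing fluorine. The right side is two molecules. One is dinitrogen, `[N:8]#[N:2]`, in which a triple bond joins N2 and N8, where the left side draws a double bond. The other is the ketene `O=[C:1]=[CH:5][CH2:9]F`. There C1-C5 rises to a double bond, and C9, with its fluorine, sits on C5. All energies are electronic energies in the gas phase; each reaction energy is taken between the separate, relaxed molecules of the two sides; both levels are run on one set of geometries, from B3LYP-D3(BJ)/def2-SVP. At B3LYP/def2-SVP this step's reaction energy is -27.7 kcal/mol; at B3LYP-D3(BJ)/def2-SVP it is -24.8 kcal/mol, a shift of +2.9 kcal/mol. Within the class, over 110 counted steps, shifts run from +2.1 kcal/mol to +3.8 kcal/mol in eight cases of ten, with a median of +3.0 kcal/mol; among those counted, this step lies inside that span. For a further step of this class, add 3.0 kcal/mol to the value at B3LYP/def2-SVP, and the result estimates that step's reaction energy at B3LYP-D3(BJ)/def2-SVP, allowing 0.9 kcal/mol, that span's farthest reach from its median; what the margin covers is the shift's spread among the counted steps, not the error of either level. Applied to this step, the rule turns -27.7 kcal/mol into -24.7 kcal/mol (plus 3.0 kcal/mol); at B3LYP-D3(BJ)/def2-SVP the calculation gives -24.8 kcal/mol, a gap of 0.1 kcal/mol, inside the margin. B3LYP-D3(BJ)/def2-SVP puts this step's reaction energy too high: on the same geometries ωB97M-V/def2-TZVP gives -38.0 kcal/mol.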